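On seeing `COC(=O)C[N+:2](=[CH2:4])[O-:5].O=[N+]([O-])[CH:1]=[CH2:7]>>COC(=O)C[N:2]1[CH2:4][CH2:7][C@@H:1]([N+](=O)[O-])[O:5]1`, the forecaster thought at once of the nitro group on C1. The step drawn here, read from left to right, is a 1,3-dipolar cycloaddition of a nitrone to an alkene. Partner A is `[CH2:4]=[N+:2]([O-:5])CC(=O)OC`, which bears N2, C4 and O5, and partner B is `[CH2:7]=[CH:1][N+](=O)[O-]`, which bears C1 and C7.

Read from the drawing, partner A carries a formal positive charge on N2 and a formal negative charge on O5, and the dipole runs from C4 through N2 to O5. C4 carries two hydrogens, and N2 carries a methylene that bears the ester group. In partner B the nitro group stands on C1, and C7 is the terminal carbon of the double bond. Two bonds form, C4-C7 and O5-C1. C4-N2 drops to a single bond, and C7-C1 drops to a single bond. The drawn product joins N2, C4, C7, C1 and O5 in a five-membered ring, with the nitro group on C1 and the ester-bearing methylene on N2. The drawing gives no distance and no energy, and those questions stay open for now.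

The forecaster reasoned that the nitro group would make C7 strongly electrophilic. It mistook C4 for the nucleophilic end of the dipole, which in a nitrone is the oxygen. The forecaster argued that this pairing should lead the process. C4-C7 should be considerably advanced at the transition state, and O5-C1 should stay well behind. The forecaster wrongly judged oxygen, in fact the more nucleophilic end of the dipole, to be the less nucleophilic one, and it expected O5-C1 to lag for that reason. A markedly asynchronous transition state should follow, with C4-C7 the shorter of the two partial bonds. The forecaster expected a low barrier from the preformed complex, because it judged the nitrone very reactive and the alkene strongly activated. The forecaster concluded that the transition state should lie early, because it expected long partial bonds and a large exothermicity from forming two sigma bonds and a ring.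

Now the calculation. The path runs in one stage. The separate partners come first, through their frontier orbitals. Partner A brings the HOMO of partner A at -6.3 eV at B3LYP-D3(BJ)/def2-SVP and the LUMO of partner A at -0.9 eV at B3LYP-D3(BJ)/def2-SVP. Partner B brings the HOMO of partner B at -8.2 eV at B3LYP-D3(BJ)/def2-SVP and the LUMO of partner B at -2.7 eV at B3LYP-D3(BJ)/def2-SVP. The gap from the HOMO of partner A to the LUMO of partner B at B3LYP-D3(BJ)/def2-SVP, 3.6 eV, is smaller than the gap from the HOMO of partner B to the LUMO of partner A at B3LYP-D3(BJ)/def2-SVP, 7.3 eV.

The next question is how far apart the reacting ends still stand at the saddle point, and the carbon-carbon distance comes up for inspection first. The path finishes with C4-C7 measuring 1.53 Å at the product end of the path and has, on the way there, C4-C7 measuring 2.03 Å at the transition state. The forecast of 2.15 Å for C4-C7 is 0.12 Å longer than the calculated value and counts as a hit. The carbon-oxygen closure finishes with O5-C1 measuring 1.37 Å at the product end of the path and has, on the way there, O5-C1 measuring 2.25 Å at the transition state. The forecast of 2.55 Å for O5-C1 is 0.30 Å longer than the calculated value.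

Distances alone leave open how much bonding has developed, and a second measure is needed. Here the bond orders are of Wiberg's kind, in the IAO basis and the charges are IAO charges, at B3LYP-D3(BJ)/def2-SVP. The two new links show a C4-C7 bond order of 0.47 at the transition state and an O5-C1 bond order of 0.28. Along the path O5-C1 lags behind C4-C7. The bonds that the partners bring to the step stand at a C4-N2 bond order of 1.32 at the transition state, a C7-C1 bond order of 1.47 and an N2-O5 bond order of 1.27. Expressed as progress, C4-C7 stands at 46% of its change in bond order, and O5-C1 stands at 24% of its change in bond order. The two forming bonds have made 35% of their change in bond order on average. The blind forecast that the transition state would be early holds: the transition state is early.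

That leaves the energies, held back until the geometry was in place. Unless the sentence names something else, read every energy as electronic energy at ωB97M-V/def2-TZVP on geometries from B3LYP-D3(BJ)/def2-SVP in the gas phase and every barrier as measured from the complex of the two partners. Each partner has to change shape to reach the saddle point, and the two distorted partners then interact. The electronic distortion energy of partner B at B3LYP-D3(BJ)/def2-SVP in the gas phase, 8.7 kcal/mol, is smaller than that of partner A, 12.1 kcal/mol. Against these costs stands an electronic interaction energy of -23.3 kcal/mol between the two distorted partners at the transition state at B3LYP-D3(BJ)/def2-SVP in the gas phase. For the whole step the calculation has a reaction energy that comes to -33.5 kcal/mol between the minima at the two ends of the path, in electronic energy at ωB97M-V/def2-TZVP//B3LYP-D3(BJ)/def2-SVP in the gas phase.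

The remaining quantity is the height of the climb from the complex. The optimised path arrives at a 12.7 kcal/mol barrier above the complex of the two partners, in electronic energy at ωB97M-V/def2-TZVP//B3LYP-D3(BJ)/def2-SVP in the gas phase. The blind forecast of 11.0 kcal/mol for the barrier in electronic energy above the complex of the two partners at ωB97M-V/def2-TZVP//B3LYP-D3(BJ)/def2-SVP in the gas phase lies 1.7 kcal/mol under the calculated value and counts as a hit.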